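`c1csc([C:1]#[N+:2][O-:8])c1.C[C:4]#[C:5]Br`

Student: How do these two molecules become one ring, and what does it cost?

Tutor: Start with the ring of five atoms in which the bonds change: C1, N2 and O8 from one molecule, C4 and C5 from the other. The step as drawn is `c1csc([C:1]#[N+:2][O-:8])c1.C[C:4]#[C:5]Br>>C[c:4]1[o:8][n:2][c:1](-c2cccs2)[c:5]1Br`. As drawn, from left to right, this step is a 1,3-dipolar cycloaddition of a nitrile oxide to an alkyne. In this step, partner A is `[O-:8][N+:2]#[C:1]c1cccs1`, which bears C1, N2 and O8, and partner B is `C[C:4]#[C:5]Br`, which bears C4 and C5.

Two bonds form, C1-C5 and O8-C4. C1-N2 and C5-C4, each triple as drawn, end up inside the new ring. The sulfur ring stays on C1, the methyl group sits on C4 and the bromine on C5, so each new bond closes at a carbon that bears a group. One word on terms: by bond order is meant the Wiberg bond order in the IAO basis, by charge the IAO charge, at B3LYP-D3(BJ)/def2-SVP.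

How long are the two new contacts at the transition state? Does one of them run ahead of the other? What does it cost to bend each partner into shape, how high is the barrier, and where does the step end?

The transition state has lengths of 2.28 Å for C1-C5 and 2.31 Å for O8-C4 at the transition state. The finished ring has a C1-C5 distance of 1.44 Å at the product end of the path and an O8-C4 distance of 1.34 Å. The two triple bonds show a bond order of 2.07 for C1-N2 at the transition state and a bond order of 2.52 for C5-C4. Now the new bonds: C1-C5 has covered 19% of the way to its product bond order, and O8-C4 has covered 16% of the way to its product bond order. At the transition state, C1-C5 and O8-C4 are about equally far along.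

Where does that place the saddle point on the way from reactants to product? The saddle point is early, and the path has a single stage.

Now the cost of bending. Energies are given in electronic energy at ωB97M-V/def2-TZVP//B3LYP-D3(BJ)/def2-SVP in the gas phase and a barrier is counted from the separated molecules, unless something else is named. The electronic distortion energy of partner B at B3LYP-D3(BJ)/def2-SVP in the gas phase, 9.2 kcal/mol, is smaller than that of partner A, 16.2 kcal/mol. Once bent, the partners show an electronic interaction energy of -14.3 kcal/mol between the two distorted partners at the transition state at B3LYP-D3(BJ)/def2-SVP in the gas phase. The calculation then gives a barrier that comes to 14.6 kcal/mol above the separated molecules, in electronic energy at ωB97M-V/def2-TZVP//B3LYP-D3(BJ)/def2-SVP in the gas phase. And the end of the step? It lies at a reaction energy that comes to -88.2 kcal/mol between the separate, relaxed molecules of the two sides, in electronic energy at ωB97M-V/def2-TZVP//B3LYP-D3(BJ)/def2-SVP in the gas phase.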